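Question: for the addition of the carbon-hydrogen bond of one molecule across the three-atom unit of another, how high is the barrier, and what does the transition state look like?

The forecaster pictured a single event in which both carbon ends of the three-atom unit would engage the other molecule. The structures are these: partner A is `[CH-:6]=[N+:3]=[CH:2]N`, which bears C2, N3 and C6, and partner B is `C[CH2:7]O`, which bears H7 and C7. As drawn, C6 carries the formal negative charge and N3 the positive one, an amino group stands on C2, and a hydroxyl group stands on C7. Three bonds are at stake. C6-H7 forms, C2-C7 forms, and C7-H7 breaks. The whole change reads `N[CH:2]=[N+:3]=[CH-:6].C[CH2:7]O>>C[CH:7](O)[CH:2](N)[N:3]=[CH2:6]`.

On the polarity, the forecaster reasoned that the amino group would make C2 the less electrophilic end, and that C6 would be the basic site that receives H7. The forecaster thought that the hydroxyl group would assist the departure of H7 from C7, so that the barrier should come out below that of an unactivated alkane. It reasoned that bending the dipole and stretching the bond to hydrogen would still cost energy, so that the barrier should stay at a middling height. The forecaster held that a step releasing energy should not have a late transition state, and that the cleavage at C7 would need real extension, so it guessed a central one. The hydrogen transfer was expected to be more advanced than the carbon-carbon bond. The forecaster therefore expected C6-H7 to be still stretched at the saddle point, and expected C2-C7 to remain long there.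

Now the calculation, geometry to begin with. The reacting atoms form a ring of five atoms, and the path runs in one stage. The saddle point shows 1.30 Å for C6-H7 and 2.60 Å for C2-C7 and 1.50 Å for C7-H7 at the transition state. For scale, the calculation gives C6-H7 at 1.10 Å at the product end of the path and C2-C7 at 1.55 Å.

How far have the bonds changed? Here by bond order is meant the Wiberg bond order in the IAO basis, by charge the IAO charge, at B3LYP-D3(BJ)/def2-SVP. The calculation finds that C6-H7 has made 62% of its change in bond order at the transition state and that C7-H7 has made 60% of its change in bond order. For the carbon-carbon bond, C2-C7 has made 27% of its change in bond order. Over all of them, the three forming and breaking bonds have made 49% of their change in bond order on average. As for the flow of charge between the two molecules, partner A has given up 0.18 e of charge at the transition state.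

Next the energy. A word on convention: energies are given in electronic energy at ωB97M-V/def2-TZVP//B3LYP-D3(BJ)/def2-SVP in the gas phase, unless something else is named, and a barrier is counted from the separated molecules. The calculation gives a barrier of 29.7 kcal/mol in electronic energy above the separated molecules at ωB97M-V/def2-TZVP//B3LYP-D3(BJ)/def2-SVP in the gas phase. What makes up the climb can be asked at the level of the geometry, where the 22.7 kcal/mol of electronic energy to distort partner A, the 40.7 kcal/mol of electronic energy to distort partner B and the electronic interaction energy of -38.9 kcal/mol between them add up to the barrier of 24.5 kcal/mol in electronic energy above the separated molecules at B3LYP-D3(BJ)/def2-SVP in the gas phase.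

The verdicts go guess by guess. On the height: the blind forecast of 28.0 kcal/mol for the barrier in electronic energy above the separated molecules at ωB97M-V/def2-TZVP//B3LYP-D3(BJ)/def2-SVP in the gas phase came out 1.7 kcal/mol too low, which counts as a hit. On the place of the saddle point along the path: the blind forecast that the transition state would be central holds: the saddle point is central. On the new bond to hydrogen: the blind forecast of 1.45 Å for C6-H7 at the transition state came out 0.15 Å too long, which counts as a hit. On the new carbon-carbon bond: the forecast of 2.25 Å for C2-C7 came out 0.35 Å too short.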